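The bonds to be made can be read from the drawn reaction `c1ccc([C:1]#[N+:4][S-:3])cc1.C[C:5]#[C:7]C1OCCO1>>C[c:5]1[c:1](-c2ccccc2)[n:4][s:3][c:7]1C1OCCO1`. Two bonds form and none breaks as drawn. The molecule `[S-:3][N+:4]#[C:1]c1ccccc1` is a chain of three heavy atoms: C1 carries the phenyl group, N4 stands in the middle with a formal positive charge, and S3 at the other end has a formal negative charge. The other molecule, `C[C:5]#[C:7]C1OCCO1`, has a triple bond between C5, which bears the methyl group, and C7, which bears the dioxolane ring. C1-N4 and C5-C7 join the same atoms on both sides of the arrow, and the methyl group, the phenyl group and the dioxolane ring stay as they are.

The two ends of the chain differ, and the two ends of the triple bond differ too, and this opens a fork. On path 1, C1-C5 and S3-C7 form, leading to `C[c:5]1[c:1](-c2ccccc2)[n:4][s:3][c:7]1C1OCCO1`. On path 2, the pairing is exchanged: C1-C7 and S3-C5 form, leading to `Cc1snc(-c2ccccc2)c1C1OCCO1`. Each product holds a five-membered ring. The two products differ in one respect: the carbon with the phenyl group has the methyl-bearing carbon as its neighbour in the ring on path 1, and the carbon with the dioxolane ring on path 2.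

Three questions are open. How far have the new bonds come at each transition state? What barrier does each path have? And do the two transition states differ in character?

The bond orders are of Wiberg's kind, in the IAO basis, at B3LYP-D3(BJ)/def2-SVP. Along path 1, the optimised structure has 2.43 Å for C1-C5 and 2.60 Å for S3-C7 at the transition state of path 1. C1-C5 has covered 16% of the way to its product bond order, and S3-C7 has covered 20% of the way to its product bond order. Along path 2, the computed saddle point has 2.35 Å for C1-C7 and 2.70 Å for S3-C5 at the transition state of path 2. C1-C7 has covered 18% of the way to its product bond order, and S3-C5 has covered 19% of the way to its product bond order.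

Now the energies. For these, here the level is ωB97M-V/def2-TZVP//B3LYP-D3(BJ)/def2-SVP in the gas phase, energies are told in electronic energy and a barrier is measured from the separated molecules, save where something else is named. In the calculation, the barrier in electronic energy above the separated molecules at ωB97M-V/def2-TZVP//B3LYP-D3(BJ)/def2-SVP in the gas phase on path 1, 11.5 kcal/mol, and that on path 2, 11.0 kcal/mol, are about the same. Set side by side as a gap, the barrier in electronic energy above the separated molecules at ωB97M-V/def2-TZVP//B3LYP-D3(BJ)/def2-SVP in the gas phase of path 2 and that of path 1 lie 0.5 kcal/mol apart, which counts as about the same. Path 2 and path 1 lie too close to name a winner.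

Each path ends at its own ring. Path 1 has a reaction energy on path 1 of -85.8 kcal/mol in electronic energy between the separate, relaxed molecules of the two sides at ωB97M-V/def2-TZVP//B3LYP-D3(BJ)/def2-SVP in the gas phase. Path 2 has a reaction energy on path 2 of -86.8 kcal/mol in electronic energy between the separate, relaxed molecules of the two sides at ωB97M-V/def2-TZVP//B3LYP-D3(BJ)/def2-SVP in the gas phase.

What of the transition states themselves? Where does each stand on its path? The transition state is early in both paths. Within each one, has either new bond come further than its fellow? S3-C7 and C1-C5 are about equally far along at the transition state of path 1. S3-C5 and C1-C7 are about equally far along at the transition state of path 2. One other pair of barriers remains to be set beside those above: the barrier in electronic energy above the separated molecules at B3LYP-D3(BJ)/def2-SVP in the gas phase on path 1, 7.6 kcal/mol, is higher than that on path 2, 6.5 kcal/mol.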